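Look at what sits where in `Br[C:9]#[N+:1][O-:3].C[C:8](C)=[CH:6]c1ccc(Br)cc1>>C[C:8]1(C)[O:3][N:1]=[C:9](Br)[C@H:6]1c1ccc(Br)cc1`: a bromine on C9, with N1 next to it and O3 on the far side of N1; on the alkene, two methyl groups on C8, and a para-bromophenyl ring plus one hydrogen on C6. As drawn, from left to right, this step is a 1,3-dipolar cycloaddition of a nitrile oxide to an alkene. Two bonds have to form, C9-C6 and O3-C8, while C6-C8 drops to a single bond and C9-N1 drops from a triple to a double bond. The product as drawn holds a ring of five atoms, with the bromine still on its carbon and the aryl ring on the neighbouring carbon.

From the structures alone, how hard should this be? The forecaster reasoned that the unit around N1 would have to bend before the new bonds were well formed. It thought the alkene would give up its pi bond and its conjugation with the ring at that stage too. The forecaster argued that the bromine on C9 would help C9-C6 form. It judged that the two methyl groups on C8 would raise the cost of bringing O3 in. The forecaster concluded that the barrier should sit a little above that of a plain terminal alkene. The forecaster reasoned that trading two pi bonds for two new single bonds should be strongly exothermic. It expected the two methyl groups and the lost conjugation to trim that release somewhat.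

So how high is the climb, and where does the count begin? Throughout what comes next, the level is ωB97M-V/def2-TZVP//B3LYP-D3(BJ)/def2-SVP in the gas phase, the energies are given in electronic energy and a barrier is counted from the separated molecules, unless something else is named. This step faces a barrier of 9.4 kcal/mol above the separated molecules, in electronic energy at ωB97M-V/def2-TZVP//B3LYP-D3(BJ)/def2-SVP in the gas phase. The blind forecast of 15.0 kcal/mol for the barrier in electronic energy above the separated molecules at ωB97M-V/def2-TZVP//B3LYP-D3(BJ)/def2-SVP in the gas phase turned out 5.6 kcal/mol too high.

The same step also faces a barrier of 15.8 kcal/mol above the complex of the two partners, in electronic energy at ωB97M-V/def2-TZVP//B3LYP-D3(BJ)/def2-SVP in the gas phase. Counted from the complex of the two partners the barrier in electronic energy at B3LYP-D3(BJ)/def2-SVP in the gas phase is 8.8 kcal/mol higher than counted from the separated molecules. The depth of the complex is no sharp number here: in a double-zeta basis close partners borrow each other's basis functions, and that lowers both the complex and the transition state by a few kcal/mol against the separated molecules.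

How much does the answer depend on the method? With the saddle point and the minima on both sides kept as optimised at B3LYP-D3(BJ)/def2-SVP, the barrier in electronic energy above the separated molecules in the gas phase comes to 4.4 kcal/mol at B3LYP-D3(BJ)/def2-SVP, 6.7 kcal/mol at B3LYP-D3(BJ)/def2-TZVP, 5.6 kcal/mol at PBE0-D3(BJ)/def2-SVP, 7.7 kcal/mol at PBE0-D3(BJ)/def2-TZVP and 9.4 kcal/mol at ωB97M-V/def2-TZVP. Read as gaps, with B3LYP-D3(BJ)/def2-SVP as the reference, B3LYP-D3(BJ)/def2-TZVP//B3LYP-D3(BJ)/def2-SVP gives a barrier, counted from the separated molecules, that is 2.3 kcal/mol higher, in electronic energy in the gas phase. The next gap is of the same kind: with B3LYP-D3(BJ)/def2-SVP as the reference, PBE0-D3(BJ)/def2-SVP//B3LYP-D3(BJ)/def2-SVP gives a barrier, counted from the separated molecules, that is 1.2 kcal/mol higher, in electronic energy in the gas phase. And the third: with B3LYP-D3(BJ)/def2-SVP as the reference, PBE0-D3(BJ)/def2-TZVP//B3LYP-D3(BJ)/def2-SVP gives a barrier, counted from the separated molecules, that is 3.3 kcal/mol higher, in electronic energy in the gas phase.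

Solvent comes last, with two continuum models for each of two solvents. At B3LYP-D3(BJ)/def2-SVP, in electronic energy, a conductor-like polarizable continuum model of acetonitrile in place of the gas phase raises the barrier, counted from the separated molecules, by 1.9 kcal/mol, and at B3LYP-D3(BJ)/def2-SVP, in electronic energy, the SMD (solvation model based on density) continuum model of acetonitrile in place of the gas phase raises the barrier, counted from the separated molecules, by 1.3 kcal/mol. For the second solvent, at B3LYP-D3(BJ)/def2-SVP, in electronic energy, a conductor-like polarizable continuum model of toluene in place of the gas phase moves the barrier, counted from the separated molecules, by 1.0 kcal/mol: the two values count as about the same, and at B3LYP-D3(BJ)/def2-SVP, in electronic energy, the SMD (solvation model based on density) continuum model of toluene in place of the gas phase raises the barrier, counted from the separated molecules, by 1.5 kcal/mol.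

Where does the step lead? The two sides differ by a reaction energy of -60.3 kcal/mol between the separate, relaxed molecules of the two sides, in electronic energy at ωB97M-V/def2-TZVP//B3LYP-D3(BJ)/def2-SVP in the gas phase. The path itself shows a reaction energy of -54.0 kcal/mol between the minima at the two ends of the path, in electronic energy at ωB97M-V/def2-TZVP//B3LYP-D3(BJ)/def2-SVP in the gas phase. The blind forecast of -42.0 kcal/mol for the reaction energy in electronic energy between the separate, relaxed molecules of the two sides at ωB97M-V/def2-TZVP//B3LYP-D3(BJ)/def2-SVP in the gas phase turned out 18.3 kcal/mol too high.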